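Reading the groups on `C=[CH:5][C:2](=C)[C@@H:7](N)[NH:8]C`: C7 is a stereocentre bearing one hydrogen, a primary amino group and N8, and N8 bears one hydrogen and a methyl group. C2, the neighbour of C7, is an alkene carbon with a methylene end, and it is also bonded to C5, the inner carbon of a vinyl group. One molecule gives two: `C=[C:2]=[CH:7]N` and `C=[CH:5][NH:8]C`. A carbon-nitrogen bond forms, a carbon-carbon bond breaks, a carbon-nitrogen bond breaks and a carbon-carbon single bond becomes a double bond: this step and the other members of its class, steps that start from one molecule, taken from two public data sets and computed anew, share this pattern of bonds. The class takes in which changing bonds share an atom and leaves out all else in a structure; in size the members go up to 10 non-hydrogen atoms. The reacting atoms C5, C2, C7 and N8 make up one chain in the reactant: C5 on C2, C2 on C7, C7 on N8. N8-C5 is the new bond, and it links the two ends of that chain; at the saddle point the reacting atoms form a ring of four atoms. C2-C5 breaks, which takes the vinyl group off C2, and C7-N8 breaks, which takes the methylamino nitrogen off C7. C7-C2 rises to a double bond. One product is an allene: C2 now carries two double bonds, one to its methylene end and one to C7, and C7 bears the amino group and its hydrogen. In the other product, N8 bears the vinyl group beside its methyl group and hydrogen. Counted from the minimum at the reactant end of the path: electronic energies, gas phase, geometries from B3LYP-D3(BJ)/def2-SVP throughout. Between B3LYP-D3(BJ)/def2-SVP and ωB97M-V/def2-TZVP this step's barrier moves by +6.4 kcal/mol: from 73.5 kcal/mol to 79.9 kcal/mol. For that change the class's median is +3.8 kcal/mol over 419 steps computed alike; eight of ten lie between +0.7 kcal/mol and +7.7 kcal/mol; this step lies inside that span. The class's median move, +3.8 kcal/mol, is smaller than the allowance, so it is the allowance that counts; take the barrier at B3LYP-D3(BJ)/def2-SVP of a next step computed alike and add the median of its class; the barrier at ωB97M-V/def2-TZVP should lie within 3.9 kcal/mol of that: of the steps counted, eight of ten or more bear that out. Taken as it is, this step's barrier at B3LYP-D3(BJ)/def2-SVP misses the one at ωB97M-V/def2-TZVP by 6.4 kcal/mol; with the median added the sum reads 77.3 kcal/mol and misses by 2.6 kcal/mol: within the allowance. The 419 steps counted include this step.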